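`NC(C[C:1](=O)[OH:4])C(N)[CH3:2]`

The ring of four reacting atoms at the saddle point, C1, C2, H2 and O4, belongs to the step `NC(C[C:1](=O)[OH:4])C(N)[CH3:2]>>NC1C[C:1](=O)[CH2:2]C1N.[OH2:4]`. A carbon-carbon bond forms, a hydrogen-oxygen bond forms, a carbon-hydrogen bond breaks and a carbon-oxygen bond breaks: this step and the other members of its class, steps that start from one molecule, taken from two public data sets and computed anew, share this pattern of bonds. Of a structure only the changing bonds, and which of them have an atom in common, decide on membership; 10 non-hydrogen atoms is the largest member's size. The reactant `[CH3:2]C(N)C(N)C[C:1](=O)[OH:4]` is a single open chain of five carbons with amino groups on two neighbouring carbons. One end of the chain is a carboxylic acid group: C1 bears a double-bonded oxygen, the hydroxyl oxygen O4 and a methylene group. The other end is a methyl group, C2, which carries H2 and two further hydrogens and is bonded to one of the two amine-bearing carbons. The second amine-bearing carbon is bonded to the methylene group on C1. At C2, C2-H2 breaks, and at C1, C1-O4 breaks; O4-H2 forms between the hydroxyl oxygen and the hydrogen from the methyl group, and C2-C1 forms between the two chain ends. The new C2-C1 bond closes a five-membered carbon ring in the product `NC1C[C:1](=O)[CH2:2]C1N`: C1 is a ketone carbon bearing the double-bonded oxygen, and C2 is a ring methylene group with two hydrogens. O4, with its own hydrogen and the former H2, makes up the water molecule `O`. The two barriers told here count from the minimum at the reactant end of the path; in this class one molecule passes through the saddle point; all at B3LYP-D3(BJ)/def2-SVP in the gas phase, the geometries and harmonic frequencies too. Vibrations keep half a quantum each even at absolute zero: the zero-point energy; its change on the way to the saddle point goes into the barrier. -4.1 kcal/mol: that is the correction of this step, whose barrier is 79.1 kcal/mol in electronic energy and 75.0 kcal/mol with zero-point energy. -5.5 kcal/mol is the median correction over 34 of the class's steps, and -6.7 kcal/mol to -3.9 kcal/mol holds four in five of them; the step told here lies inside that range. Taking 5.5 kcal/mol off the electronic barrier of each of these steps gave the one with zero-point energy to within 1.6 kcal/mol in at least four cases in five: the margin to keep. What the median correction gives here, 73.6 kcal/mol, misses the computed 75.0 kcal/mol by 1.4 kcal/mol: inside the margin.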